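How high is the price for laying one carbon-hydrogen bond across the two ends of a charged three-atom chain? The step as drawn is `[H]/[N:6]=[N+:9](/C)[CH-:7]C.[CH4:8]>>C[CH:7]([N:9](C)[NH2:6])[CH3:8]`. Partner A is `[H]/[N:6]=[N+:9](/C)[CH-:7]C`, which bears N6, C7 and N9, and partner B is `[CH4:8]`, which bears H8 and C8.

Read partner A along its chain. N6 carries one hydrogen and is double-bonded to N9. N9 carries the positive charge and a methyl group. C7 carries the negative charge, one hydrogen and a methyl group. Partner B has four hydrogens on C8 and nothing else.

Now the bookkeeping. Two bonds form, C7-C8 and N6-H8, and one breaks, C8-H8. The N9-N6 double bond drops to a single bond. Both formal charges are gone in the product, which has an isopropyl group and a methyl group on N9 and an amino group at N6. At the transition state the reacting atoms form a ring of five atoms: C7, C8, H8, N6 and N9.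

How far apart are these atoms at the saddle point? Does the hydrogen transfer run ahead of the new carbon-carbon bond? Which partner gives electrons?

The optimised structure has 2.47 Å for C7-C8 and 1.25 Å for N6-H8 and 1.50 Å for C8-H8 at the transition state. For scale, the path starts from C8-H8 at 1.10 Å at the reactant end of the path and ends at C7-C8 at 1.54 Å at the product end of the path and N6-H8 at 1.03 Å.

To compare the bonds on one scale, bond orders are Wiberg bond orders in the IAO basis and charges are IAO charges. On that scale, C7-C8 has covered 34% of the way to its product bond order at the transition state, and N6-H8 has covered 57% of the way to its product bond order. For the bond that breaks, C8-H8 has covered 56% of the way to its product bond order. At the transition state, N6-H8 is further along than C7-C8, and C8-H8 is further along than C7-C8 at the transition state. And the two bonds to the moving hydrogen? Along the path N6-H8 and C8-H8 change together.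

Where does all this place the saddle point between reactants and product? The three forming and breaking bonds have made 49% of their change in bond order on average at the transition state, and the transition state is central.

The saddle point has a single imaginary frequency of 1225i cm-1. What moves in that mode? Of the stretching of the three forming and breaking bonds in the imaginary mode, C8-H8 makes up 54%, and of the stretching of the three forming and breaking bonds in the imaginary mode, N6-H8 makes up 46%. The carbon pair gets its own line: of the stretching of the three forming and breaking bonds in the imaginary mode, C7-C8 makes up 1%.

Now the energies. Energies are given in electronic energy at B3LYP-D3(BJ)/def2-SVP in the gas phase, unless something else is named, and a barrier is counted from the separated molecules. As for the electrons, partner A has given up 0.11 e of charge at the transition state, and partner B has taken up 0.11 e of charge at the transition state. The orbitals of the two partners stand beside that: the gap from the HOMO of partner B to the LUMO of partner A, 10.4 eV, is larger than the gap from the HOMO of partner A to the LUMO of partner B, 6.7 eV.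

Now the price. What does it cost to bend each partner into shape, and what comes back when they meet? The 30.6 kcal/mol of electronic energy to distort partner A, the 39.5 kcal/mol of electronic energy to distort partner B and the electronic interaction energy of -30.5 kcal/mol between them add up to the barrier of 39.6 kcal/mol in electronic energy above the separated molecules at B3LYP-D3(BJ)/def2-SVP in the gas phase.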